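`C=C[C:9](C(=O)OC)=[N+:1]=[N-:2].C[C:6]#[C:7]Br`

Two bonds have to be made here: C9-C6 forms and N2-C7 forms. Nothing is broken outright. The partners are the vinyl diazo ester `C=C[C:9](C(=O)OC)=[N+:1]=[N-:2]` and the bromoalkyne `C[C:6]#[C:7]Br`. C9 is the diazo carbon; it carries the vinyl group and the methyl ester, and it is joined to N1, which in turn holds the terminal N2. In the alkyne, C6 bears the methyl group and C7 bears the bromine.

Reading the product `C=C[C@@:9]1(C(=O)OC)[N:1]=[N:2][C:7](Br)=[C:6]1C`, the carbon end of the diazo unit has gone to the methyl-bearing carbon and the nitrogen end to the bromine-bearing carbon. C9-N1 drops to a single bond, the triple bond C6-C7 is drawn as a double bond in the product, and a five-membered ring results with C9 as a carbon that has four different neighbours. At the saddle point the reacting atoms C9, N1, N2, C7 and C6 form a ring of five atoms, and the ester carbonyl group is s-trans to the reacting C9-N1 bond.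

As somebody who wants to use this number, I ask plain things. How high is the barrier? How does the answer depend on the level that is quoted with it? A word on conventions comes before any energy: barriers are counted from the separated molecules; unless something else is named they are given in electronic energy, in the gas phase, at B3LYP-D3(BJ)/def2-SVP. The saddle point and the minima on both sides were optimised at that level, and every other level is a single point on those structures.

For the geometry's own level, the calculation finds a 16.1 kcal/mol barrier in electronic energy above the separated molecules at B3LYP-D3(BJ)/def2-SVP in the gas phase. The ring closure comes with a reaction energy in electronic energy between the separate, relaxed molecules of the two sides at B3LYP-D3(BJ)/def2-SVP in the gas phase that comes to -42.9 kcal/mol.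

What does the dispersion term contribute? With it left out, the same structures show a 25.3 kcal/mol barrier in electronic energy above the separated molecules at B3LYP/def2-SVP//B3LYP-D3(BJ)/def2-SVP in the gas phase. Stated as a shift, at B3LYP-D3(BJ)/def2-SVP, in electronic energy, the D3(BJ) dispersion term lowers the barrier, counted from the separated molecules, by 9.3 kcal/mol. The companion value for the whole step is a reaction energy in electronic energy between the separate, relaxed molecules of the two sides at B3LYP/def2-SVP//B3LYP-D3(BJ)/def2-SVP in the gas phase that comes to -33.2 kcal/mol.

Next in line is the other functional with the same basis set. Here the result is a 20.6 kcal/mol barrier in electronic energy above the separated molecules at ωB97X-D/def2-SVP//B3LYP-D3(BJ)/def2-SVP in the gas phase. Against the geometry's own level, in electronic energy in the gas phase, the change from B3LYP-D3(BJ)/def2-SVP to ωB97X-D/def2-SVP//B3LYP-D3(BJ)/def2-SVP raises the barrier, counted from the separated molecules, by 4.6 kcal/mol. For the step as a whole there is a reaction energy in electronic energy between the separate, relaxed molecules of the two sides at ωB97X-D/def2-SVP//B3LYP-D3(BJ)/def2-SVP in the gas phase that comes to -48.3 kcal/mol.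

What remains is that functional with the triple-zeta basis set. The computed value is a 23.9 kcal/mol barrier in electronic energy above the separated molecules at ωB97X-D/def2-TZVP//B3LYP-D3(BJ)/def2-SVP in the gas phase, and the step has a reaction energy in electronic energy between the separate, relaxed molecules of the two sides at ωB97X-D/def2-TZVP//B3LYP-D3(BJ)/def2-SVP in the gas phase that comes to -43.5 kcal/mol. Set beside the starting level, in electronic energy in the gas phase, the change from B3LYP-D3(BJ)/def2-SVP to ωB97X-D/def2-TZVP//B3LYP-D3(BJ)/def2-SVP raises the barrier, counted from the separated molecules, by 7.8 kcal/mol.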